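`C[C:9]1(C)[S:3][CH:5]=[CH:1][CH:6]=[C:2]1C#N`

Two methyl groups sit on C9 and a cyano group sits on its ring neighbour C2 in `C[C:9]1(C)[S:3][CH:5]=[CH:1][CH:6]=[C:2]1C#N>>C[C:9](C)=[C:2](C#N)/[CH:6]=[CH:1]\[CH:5]=[S:3]`. As drawn, from left to right, this step is a six-electron ring opening of a 2H-thiopyran, in which the bond from sulfur to the saturated ring carbon breaks, to an open-chain thiocarbonyl compound with a cis middle double bond.

The left-hand molecule is a six-membered ring of five carbons and one sulfur. C9 carries no hydrogen: its four bonds go to the two methyl groups, to S3 and to C2. S3 has two bonds, one to C9 and one to C5, and carries nothing else. C2 also has no hydrogen, while C5, C1 and C6 carry one each. Around the ring, C1-C5 and C2-C6 are drawn as double bonds, with C6-C1 drawn as a single bond between them.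

The right-hand molecule is an open chain running from S3 through C5, C1, C6 and C2 to C9, with the sulfur at one end bonded to C5 alone. S3-C9 breaks, and no new bond joins atoms that were apart in the ring. S3-C5 rises to a double bond. C9-C2 rises to a double bond. C6-C1 rises to a double bond. C2-C6 drops to a single bond. C1-C5 drops to a single bond.

Only the level of the energy changes: the geometries are those of B3LYP-D3(BJ)/def2-SVP; the energies are electronic, in the gas phase; a reaction energy is the difference between the reactant and the product, each at its lowest located minimum. This step's reaction energy is 19.6 kcal/mol at M06-2X/def2-TZVP and 20.7 kcal/mol at ωB97M-V/def2-TZVP; that is a shift of +1.1 kcal/mol. Among the 290 steps counted for this class, the median shift is +1.4 kcal/mol and eight of ten fall between +0.8 kcal/mol and +1.7 kcal/mol; among those counted, this step lies inside that span. Given a further step of the class, the estimate of the reaction energy at ωB97M-V/def2-TZVP is the value at M06-2X/def2-TZVP plus 1.4 kcal/mol, allowing 0.6 kcal/mol, as far as that span reaches from the median; the margin is on the shift between the two levels alone, not on how accurate either level is. For this step the rule yields 19.6 kcal/mol plus 1.4 kcal/mol, that is 21.0 kcal/mol; the value computed at ωB97M-V/def2-TZVP is 20.7 kcal/mol; the difference, 0.3 kcal/mol, is inside the margin.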